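Nothing is taken on trust here; begin with what is drawn. `[H]/[N:10]=[C:14](N)/[C:12](C)=[N:1]\O.[NH3:4]>>C[C:12]([N:1](O)[NH2:4])=[C:14](N)[NH2:10]` is the first reaction, and `[C-:9]#[O+:2].CC(=O)[C:13](=O)[NH:7]C>>CC(=O)[C:13](=O)[C:9](=[O:2])[NH:7]C` is the second reaction. When ammonia adds across an oxime and an amidine, and carbon monoxide enters an amide bond, which of the two barriers stands higher, and what becomes of the gap between them on the way from electronic energy to free energy?

Start with the first reaction and check it atom by atom. Its organic molecule, `[H]/[N:10]=[C:14](N)/[C:12](C)=[N:1]\O`, has a chain of two carbons, C12 and C14. C12 bears a methyl group and a double bond to N1, and N1 bears a hydroxyl group: that end is an oxime. C14 bears an amino group and a double bond to N10, and N10 bears one hydrogen: that end is an amidine. Ammonia, `[NH3:4]`, supplies N4 and, among its hydrogens, H4. Now read the product, `C[C:12]([N:1](O)[NH2:4])=[C:14](N)[NH2:10]`, atom by atom. N1 holds N4 here, so the N1-N4 bond forms. The former H4 stands on N10 here, so N4-H4 breaks and N10-H4 forms. Along the chain of N1, C12, C14 and N10, three bonds change order: N1-C12 drops to a single bond, C12-C14 rises to a double bond, and C14-N10 drops to a single bond. At the transition state the reacting atoms form a ring of six atoms; walking the bonds just named gives N1, N4, H4, N10, C14 and C12. The end holds what the start lacked: a nitrogen-nitrogen bond, a carbon-carbon double bond with two amino groups on C14, and an N1 that carries a hydroxyl group, an amino group and C12.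

The second reaction needs the same audit. Carbon monoxide, `[C-:9]#[O+:2]`, is C9 tied to O2 by a triple bond, with a formal minus charge on C9 and a formal plus charge on O2. The organic molecule, `CC(=O)[C:13](=O)[NH:7]C`, has an acetyl group on C13, and C13 also bears a double-bonded oxygen and N7. N7 bears a methyl group and a hydrogen, and with C13 it makes up an amide. The product, `CC(=O)[C:13](=O)[C:9](=[O:2])[NH:7]C`, has C9 standing between C13 and N7. C13-C9 forms, N7-C9 forms, and N7-C13 breaks. C9-O2, triple in the reactant as drawn, is a double bond in the product, and the formal charges are gone. At the transition state three of the four named atoms form a ring, and a bond that changes lies outside it. The end holds three carbonyl groups in an unbroken row, with N7 on the carbon of the one at C9.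

The drawings share a few plain features. Each has a nitrogen among its named atoms, and each gains a new bond at nitrogen. They part in their groups: the first reaction's organic molecule carries an oxime and an amidine, and the second reaction's carries a ketone and an amide. Set against each other, in the first reaction a hydrogen is among the atoms whose bonds form or break, in the second reaction none is; both start from two molecules and end as one; the two are paired because their electronic barriers lie within 5.0 kcal/mol, their heavy atoms within three, they share no molecule and are not of one class.

The hydrogens are worth locating in both drawings. In the first reaction they sit on the methyl group, the hydroxyl group, the amino group, N10 and the ammonia. In the second reaction they sit on the two methyl groups and on N7.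

All barriers here stand at ωB97M-V/def2-TZVP on geometries from B3LYP-D3(BJ)/def2-SVP in the gas phase; each barrier is counted from the separated molecules. A frequency calculation at B3LYP-D3(BJ)/def2-SVP gives the zero-point and thermal terms; the temperature is 298.15 K. From electronic energy to free energy, the first reaction's barrier in kcal/mol reads 60.5 (electronic energy), 58.8 (zero-point energy added), 58.0 (enthalpy), 68.9 (free energy, harmonic, 1 atm), 66.6 (free energy, low modes after Grimme, 1 M). For the second reaction, in kcal/mol: 64.6 in electronic energy, 64.7 with zero-point energy, 63.9 as an enthalpy, 74.9 as a free energy (harmonic, 1 atm), 73.2 as a free energy (low modes after Grimme, 1 M). Moving the standard state from 1 atm to 1 M lowers both free-energy barriers by 1.9 kcal/mol at 298.15 K (RT ln 24.46): in each reaction two molecules become one saddle point. What is left of the last step once the standard state is set aside, -0.4 in the first reaction and +0.2 kcal/mol in the second, is the low modes' treatment after Grimme.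

In electronic energy the second reaction's barrier is the higher by 4.1 kcal/mol, in free energy (low modes after Grimme, 1 M) by 6.6 kcal/mol: the gap has grown by 2.5 kcal/mol. Zero-point energy changes the first reaction's barrier less the second's by -1.8, the step to enthalpy by 0.0, the step to free energy by -0.1 and the last step by -0.6 kcal/mol; a plus raises the first reaction's barrier against the second's. Of the four steps zero-point energy moves the gap most; in 57 of every 100 pairs of this kind (a hydrogen at the changing bonds in one reaction alone; both from two molecules to one) chosen as this one is, computed alike, in which one step leads at all, the same step leads. Adding zero-point energy moves the first reaction's barrier by -1.7 and the second reaction's by +0.1 kcal/mol: the first reaction's step is the lower.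

In the drawing of the ammonia addition, N4-H4 sits inside the ammonia molecule, and that bond breaks. Before anything changes the first reaction has ten bonds to hydrogen as drawn, the second seven. The first reaction has ten modes above 2,500 cm-1 in the two separate molecules and nine at the saddle point; the second has seven and seven; in both the first count equals the number of bonds to hydrogen atoms; in the first reaction one bond to hydrogen breaks, N4-H4, and one such mode is missing at the saddle point; in the second reaction none breaks and none is missing. Of the two zero-point steps the modes above 2,500 cm-1 give -5.2 in the first reaction and -0.1 kcal/mol in the second, the lower in the first reaction; all other modes together give +3.5 in the first and +0.2 kcal/mol in the second. As in 67 of 100 pairs of this kind, the reaction with a hydrogen among the atoms whose bonds form or break has the lower zero-point step; this share is counted over all pairs of the kind, and asks only which zero-point step is the lower. Stretches of bonds to hydrogen make up the modes above 2,500 cm-1; the first reaction's saddle point has one such stretch fewer than the two separate molecules, that of the bond to hydrogen that breaks, and that stretch's zero-point energy comes off the barrier; the modes above 2,500 cm-1 put 5.1 kcal/mol between the two zero-point steps, and all other modes together close 3.3 kcal/mol of that gap again.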